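`[Rh+2:2]<-1<-2<-3<-4(<-[n:5]5nc6n(CCN6c6c(cccc6Cl)Cl)c(c5-c5occ[cH:6]5)=O)(<-[cH-]5[cH]4[cH]1[cH]2[cH]35)[O:4]C(C)=[O:1]>>[Rh+2:2]<-1<-2<-3<-4<-5(<-[O:4]=C(C)[OH:1])([c:6]6ccoc6-c6c(n7CCN(c7n[n:5]56)c5c(Cl)cccc5Cl)=O)<-[cH]5[cH]1[cH-]2[cH]4[cH]53` I start at the far end, at the phenyl ring with its two chlorines. That ring sits on a nitrogen of a ring holding two nitrogens. Two chain carbons complete that ring. It is fused to a second ring, which holds three nitrogens and a carbonyl. Beside the carbonyl, a ring carbon carries the furan. The furan oxygen lies on one side of the attachment carbon, and C6, with H6 on it, lies on the other. N5 neighbours that same ring carbon, and from N5 I reach the metal. Arrows mark ligand atoms that lend electrons to the metal, and arrows from neighbouring carbons stand together for one side-on hold. The ligands on Rh2 at the start include cyclopentadienyl and acetate. O4 holds the metal, and O1 is the other oxygen of that group. The step is a carbon-hydrogen cleavage at rhodium in which a bound carboxylate takes the hydrogen. By the drawing, Rh2-C6 and H6-O1 form, and C6-H6 breaks. Both geometries and energies were obtained with the neural network potential OrbMol v2. At the start C6 is within reach of Rh2, a contact that is not drawn. The whole bears a single positive charge in all, and no counterion was included.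

A forecaster worked from the drawing, the type of step and a note on the start, and saw no number. The forecaster read a cationic half-sandwich whose bare ring donated less than a permethylated one, which kept the metal electrophilic and ready to take the furan carbon. N5 directed the metal, and the new chelate ring through N5, its neighbouring ring carbon and the two furan carbons looked almost free of strain. Much of the cost of opening a site and bringing the furan to rhodium seemed already paid at the start, leaving mainly the passage of the hydrogen from C6 to O1, and that pointed to a modest barrier. At the transition state the forecaster pictured the metal-carbon bond almost formed and the hydrogen near midway, though still nearer carbon. A strong metal-aryl bond inside a chelate, with acetic acid kept on through O4, suggested a mildly downhill step.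

Now I hold that forecast against the calculation. I begin with the metal and the furan carbon. Rh2-C6 moves from 2.48 Å in the reactant form to 2.17 Å at the transition state and to 2.02 Å in the product form. For Rh2-C6 in the transition state the forecast was 2.15 Å, 0.02 Å too short. Then I follow the hydrogen. In the reactant form C6-H6 is 1.08 Å, at the transition state 1.30 Å. For C6-H6 at the transition state the forecast came to 1.33 Å, 0.03 Å too long. H6-O1 is 1.33 Å in the transition state and 0.98 Å in the product form. At the saddle point the angle C6-H6-O1 comes to 172°. I go back to the metal. At the saddle point the angle O4-Rh2-C6 comes to 97°. The angle N5-Rh2-C6 is 79° at the saddle and 79° in the product form. Rh2-O4 goes from 2.03 Å in the reactant form to 2.07 Å in the transition state and to 2.14 Å in the product form.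

OrbMol v2 imitates ωB97M-V/def2-TZVPD, and a small network taught at that level on similar steps corrected the electronic energies. I turn to the energies. Energies are gas-phase electronic energy, measured from the first minimum. I read an 8.4 kcal/mol barrier. The barrier comes from one initial conformer. The barrier counts from the form with a free carboxylate arm, not from the chelate. For the barrier the forecast stood at 10.0 kcal/mol, 1.6 kcal/mol too high. The second minimum sits 9.5 kcal/mol below the first. The forecast of -5.0 kcal/mol for the end minus the start was 4.5 kcal/mol too high. The electronic energies include no zero-point energy, while a hydrogen moves in this step. Just this step of the cycle was computed.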